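`[cH:5]1[cH:10][n:11][n:2][cH:4][n:6]1.C[C:3](C1CC1)=[CH2:8]`

Two new bonds have to form, C10-C3 and C4-C8, and no bond breaks outright. They join the alkene carbons C3 and C8 of `[CH2:8]=[C:3](C)C1CC1` to the ring carbons C10 and C4 of `[cH:5]1[cH:10][n:11][n:2][cH:4][n:6]1`, which stand across the six-membered ring from one another. C3-C8 drops to a single bond. Among the ring bonds, C10-N11, N2-C4, C5-C10 and C4-N6 each drop to a single bond, and N11-N2 and C5-N6 each rise to a double bond. The product `C[C@@:3]1(C2CC2)[CH2:8][C@@H:4]2[N:6]=[CH:5][C@H:10]1[N:11]=[N:2]2` has three two-atom bridges between C10 and C4: C3 and C8, N11 and N2, C5 and N6.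

The saddle point and the minima on both sides were optimised at B3LYP-D3(BJ)/def2-SVP, and every other level here is a single point on those geometries. How high is the barrier at each level, what does the reaction energy come to, and how far does each barrier differ from the one at the level of the geometry?

Barriers are counted from the separated molecules; unless something else is named they are given in electronic energy, in the gas phase, at B3LYP-D3(BJ)/def2-SVP. The calculation assigns the step a barrier in electronic energy above the separated molecules at B3LYP-D3(BJ)/def2-SVP in the gas phase that comes to 15.3 kcal/mol. With it comes a reaction energy in electronic energy between the separate, relaxed molecules of the two sides at B3LYP-D3(BJ)/def2-SVP in the gas phase that comes to -13.9 kcal/mol.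

With another basis set on the same geometries, the step has a barrier in electronic energy above the separated molecules at B3LYP-D3(BJ)/6-31G(d)//B3LYP-D3(BJ)/def2-SVP in the gas phase that comes to 14.7 kcal/mol. Beside it stands a reaction energy in electronic energy between the separate, relaxed molecules of the two sides at B3LYP-D3(BJ)/6-31G(d)//B3LYP-D3(BJ)/def2-SVP in the gas phase that comes to -14.8 kcal/mol. Set against B3LYP-D3(BJ)/def2-SVP, B3LYP-D3(BJ)/6-31G(d)//B3LYP-D3(BJ)/def2-SVP moves the barrier, counted from the separated molecules, by 0.6 kcal/mol, which counts as about the same, both in electronic energy in the gas phase.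

With another functional and the basis set of the geometry, the calculation yields a barrier in electronic energy above the separated molecules at PBE0-D3(BJ)/def2-SVP//B3LYP-D3(BJ)/def2-SVP in the gas phase that comes to 11.8 kcal/mol. The same single point carries a reaction energy in electronic energy between the separate, relaxed molecules of the two sides at PBE0-D3(BJ)/def2-SVP//B3LYP-D3(BJ)/def2-SVP in the gas phase that comes to -23.5 kcal/mol. Set against B3LYP-D3(BJ)/def2-SVP, PBE0-D3(BJ)/def2-SVP//B3LYP-D3(BJ)/def2-SVP lowers the barrier, counted from the separated molecules, by 3.5 kcal/mol, both in electronic energy in the gas phase.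

The next pair of levels shares one functional and differs in basis set. The first of the pair yields a barrier in electronic energy above the separated molecules at M06-2X/6-311+G(d,p)//B3LYP-D3(BJ)/def2-SVP in the gas phase that comes to 16.1 kcal/mol, and its other figure is a reaction energy in electronic energy between the separate, relaxed molecules of the two sides at M06-2X/6-311+G(d,p)//B3LYP-D3(BJ)/def2-SVP in the gas phase that comes to -18.4 kcal/mol. Set against B3LYP-D3(BJ)/def2-SVP, M06-2X/6-311+G(d,p)//B3LYP-D3(BJ)/def2-SVP moves the barrier, counted from the separated molecules, by 0.8 kcal/mol, which counts as about the same, both in electronic energy in the gas phase. The second of the pair has a barrier in electronic energy above the separated molecules at M06-2X/def2-TZVP//B3LYP-D3(BJ)/def2-SVP in the gas phase that comes to 18.8 kcal/mol, and beside it stands a reaction energy in electronic energy between the separate, relaxed molecules of the two sides at M06-2X/def2-TZVP//B3LYP-D3(BJ)/def2-SVP in the gas phase that comes to -15.3 kcal/mol. Set against B3LYP-D3(BJ)/def2-SVP, M06-2X/def2-TZVP//B3LYP-D3(BJ)/def2-SVP raises the barrier, counted from the separated molecules, by 3.5 kcal/mol, both in electronic energy in the gas phase.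

The remaining level brings in one further functional. It yields a barrier in electronic energy above the separated molecules at ωB97M-V/def2-TZVP//B3LYP-D3(BJ)/def2-SVP in the gas phase that comes to 19.2 kcal/mol, and with that comes a reaction energy in electronic energy between the separate, relaxed molecules of the two sides at ωB97M-V/def2-TZVP//B3LYP-D3(BJ)/def2-SVP in the gas phase that comes to -18.1 kcal/mol. Set against B3LYP-D3(BJ)/def2-SVP, ωB97M-V/def2-TZVP//B3LYP-D3(BJ)/def2-SVP raises the barrier, counted from the separated molecules, by 3.9 kcal/mol, both in electronic energy in the gas phase.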